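I read the drawing first: `O=c1o[cH:4][cH:6][cH:5][cH:1]1.C1CC1[CH:3]=[CH2:9]>>O=C1O[C@@H:4]2[CH:6]=[CH:5][C@H:1]1[C@@H:3](C1CC1)[CH2:9]2`. The ring has two reacting ends. C1 sits next to the ring carbonyl carbon, and C4 sits next to the ring oxygen. The alkene carries a cyclopropyl group on C3, and C9 is a bare methylene end. The other member is `O=c1o[cH:4][cH:6][cH:5][cH:1]1.NC(=O)[CH:3]=[CH2:9]>>NC(=O)[C@@H:3]1[C@H:1]2C(=O)O[C@H:4]([CH:6]=[CH:5]2)[CH2:9]1`. It has the same ring, with a carbamoyl group on C3. One group changes. It stands on C3, an atom that gains a bond.

I write down the bonds. Two bonds form: C1-C3 and C4-C9. C3-C9, C1-C5 and C4-C6 drop to single bonds, and C5-C6 rises to a double bond.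

Now the forecaster's line of thought. The forecaster reasoned that the carbamoyl carbonyl would pull electron density out of the alkene. It thought the cyclopropyl group would leave its alkene essentially unactivated. The forecaster argued, mistakenly, that a diene with its own carbonyl should meet the carbamoyl partner across a smaller orbital gap; such an electron-poor diene has its smallest gap with the more electron-rich alkene. It concluded that the carbamoyl member would have the lower barrier. It also expected a margin of the kind a conjugating carbonyl would bring in place of an alkyl-like group.

I fix the energies first: unless something else is named, an energy here is an electronic energy at ωB97M-V/def2-TZVP on geometries from B3LYP-D3(BJ)/def2-SVP in the gas phase and a barrier is counted from the separated molecules. On the ordering, the blind forecast that the carbamoyl member would have the lower barrier holds: the barrier in electronic energy above the separated molecules at ωB97M-V/def2-TZVP//B3LYP-D3(BJ)/def2-SVP in the gas phase for the cyclopropyl member, 20.4 kcal/mol, is higher than that for the carbamoyl member, 15.5 kcal/mol. The blind forecast of 4.0 kcal/mol for the gap by which the carbamoyl member would lie below the other, both barriers taken in electronic energy above the separated molecules at ωB97M-V/def2-TZVP//B3LYP-D3(BJ)/def2-SVP in the gas phase, came out 0.9 kcal/mol too small, which counts as a hit. Between the two members, the barrier in electronic energy above the separated molecules at ωB97M-V/def2-TZVP//B3LYP-D3(BJ)/def2-SVP in the gas phase of the carbamoyl member lies 4.9 kcal/mol below that of the cyclopropyl member.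

Now I go to the transition states. The changed group stands on C3. I ask about C1-C3 next, and then about C4-C9. Bond orders are Wiberg bond orders in the IAO basis, at B3LYP-D3(BJ)/def2-SVP. The two members are about the same in the C1-C3 distance, the share of its change in bond order that C1-C3 has made and the share of its change in bond order that C4-C9 has made, all at the transition state.

I put the two distances of each member beside each other. C1-C3 at the transition state of the cyclopropyl member, 2.36 Å, is longer than C4-C9, 2.08 Å. C1-C3 at the transition state of the carbamoyl member, 2.35 Å, is longer than C4-C9, 2.04 Å.

I compare C4-C9 across the pair: C4-C9 at the transition state of the carbamoyl member, 2.04 Å, is shorter than that bond at the transition state of the cyclopropyl member, 2.08 Å.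

Where does the step end? The reaction energy in electronic energy between the separate, relaxed molecules of the two sides at ωB97M-V/def2-TZVP//B3LYP-D3(BJ)/def2-SVP in the gas phase for the cyclopropyl member, -30.7 kcal/mol, and that for the carbamoyl member, -30.8 kcal/mol, are about the same.

I close on a second energy for the same pair: the barrier in electronic energy above the separated molecules at B3LYP-D3(BJ)/def2-SVP in the gas phase for the carbamoyl member, 11.0 kcal/mol, is lower than that for the cyclopropyl member, 16.4 kcal/mol.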